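Which bonds have to be made and broken in `C[n:8]1[n:2][n:4][c:5](-c2ccccc2-c2ccccc2Cl)[n:1]1>>C[N-:8][N+:1]#[C:5]c1ccccc1-c1ccccc1Cl.[N:2]#[N:4]`, and what does each molecule on the two sides consist of?

As drawn, from left to right, this step is a loss of dinitrogen from a 2-substituted tetrazole to a nitrile imine.

C5-N4 and N8-N2 are the bonds that break. The drawing has no bond that forms between two atoms that stand apart in the reactant.

The reactant carries no formal charges and is built on a five-membered ring of four nitrogens and one carbon. Read round the ring, the atoms are N8, N2, N4, C5 and N1, and N1 is joined back to N8. N2 and N4 are neighbours in the ring, and each of them holds one of the bonds that break. N8 carries the methyl group. C5 carries an aryl group: a phenyl ring bonded to C5 through one of its carbons, with a second phenyl ring on the ortho carbon beside that point of attachment. The second phenyl ring has a chlorine on its ortho carbon, beside the bond between the two rings.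

The product side has two molecules. One is dinitrogen, made of N2 and N4, with N2-N4 drawn as a triple bond. The other is the open-chain nitrile imine, with its atoms in the row N8, N1, C5. In it N8 has a formal negative charge and a single bond to N1, N1 has a formal positive charge, and C5-N1 is drawn as a triple bond.

The energies are electronic, in the gas phase; the two levels differ in how the energy is computed, not in the structures: the geometries are those of B3LYP-D3(BJ)/def2-SVP; by reaction energy is meant the difference between the separate, relaxed molecules of the two sides. This step's reaction energy reads 21.9 kcal/mol at M06-2X/def2-TZVP and 25.4 kcal/mol at ωB97M-V/def2-TZVP; that is a shift of +3.5 kcal/mol. Within the class, over 274 counted steps, the shift has its median at +3.6 kcal/mol; +3.0 kcal/mol to +5.4 kcal/mol holds eight of ten; this step, one of those counted, lies inside that span. As to a further step of the class, the estimate of the reaction energy at ωB97M-V/def2-TZVP is the value at M06-2X/def2-TZVP plus 3.6 kcal/mol, allowing 1.8 kcal/mol, as far as that span reaches from the median; that margin is on the change of level alone. Worked on this step, 21.9 kcal/mol plus 3.6 kcal/mol makes 25.5 kcal/mol; the calculation at ωB97M-V/def2-TZVP has 25.4 kcal/mol; the difference, 0.1 kcal/mol, is inside the margin.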